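What the forecaster could see was the drawing: the structures, the bonds that change, the level and the medium. What it could not see was any number from the calculation. A chemist handed the same sheet of paper starts with this reaction: `C[C@H:3](C(F)(F)F)[CH2:4][O:6][CH:7]=[O:5]>>C[C:3](C(F)(F)F)=[CH2:4].[O:6]=[CH:7][OH:5]`.

As drawn, from left to right, this step is an ester pyrolysis (syn elimination of an acid from a carboxylic or carbonic ester).

Reading the left side, the starting material is `C[C@@H:3]([CH2:4][O:6][CH:7]=[O:5])C(F)(F)F`. C3 carries a methyl group, a trifluoromethyl group, H3 and the methylene carbon C4. C4 is bonded to O6, and O6 belongs to a formate ester in which C7 keeps its own hydrogen and holds the carbonyl oxygen O5. C3 is a stereocentre in this drawing. The right side shows two molecules, the alkene `[CH2:4]=[C:3](C)C(F)(F)F` and formic acid `[O:6]=[CH:7][OH:5]`. C3 is no stereocentre in the alkene, where it still carries the methyl and trifluoromethyl groups. H3-C3 breaks, C4-O6 breaks, and the new bond H3-O5 forms. C3-C4 rises to a double bond, O6-C7 rises to a double bond, and C7-O5 drops to a single bond. The two oxygens trade roles on C7. The reacting atoms form a ring of six atoms at the transition state.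

The forecaster reasoned that the methyl group on C3 should ease the barrier by helping the positive charge it mistakenly expected there; in an ester pyrolysis that charge builds on the carbon that loses the oxygen, here C4. On the forecaster's premise the trifluoromethyl group should work the other way, and the forecaster judged that the two effects would roughly cancel. The forecaster concluded from that balance what the barrier should be. For the lengths, the forecaster pictured H3 roughly midway between C3 and O5. The forecaster reasoned that both bond changes would be under way and unfinished at the saddle point, and it judged the transition state to be central.

How high is this step? Barriers are counted from the minimum at the reactant end of the path; unless something else is named they are given in free energy (low modes after Grimme, 1 M), in the gas phase, at ωB97M-V/def2-TZVP//B3LYP-D3(BJ)/def2-SVP. In the calculation, with the saddle point and the minima on both sides kept as optimised at B3LYP-D3(BJ)/def2-SVP, the barrier in free energy (low modes after Grimme, 1 M) above the minimum at the reactant end of the path in the gas phase comes to 43.0 kcal/mol at B3LYP-D3(BJ)/def2-SVP, 45.7 kcal/mol at B3LYP-D3(BJ)/6-31G(d), 44.4 kcal/mol at PBE0-D3(BJ)/def2-SVP, 47.2 kcal/mol at ωB97X-D/def2-SVP and 47.0 kcal/mol at ωB97M-V/def2-TZVP. The blind forecast of 42.0 kcal/mol for the barrier in free energy (low modes after Grimme, 1 M) above the minimum at the reactant end of the path at ωB97M-V/def2-TZVP//B3LYP-D3(BJ)/def2-SVP in the gas phase lies 5.0 kcal/mol under the calculated value.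

The two ends of the path can be compared next, and the calculation reports a reaction energy of 8.1 kcal/mol in free energy (low modes after Grimme, 1 M) between the minima at the two ends of the path at ωB97M-V/def2-TZVP//B3LYP-D3(BJ)/def2-SVP in the gas phase.

The next question is the medium. Going from the gas phase to the SMD (solvation model based on density) continuum model of acetonitrile at B3LYP-D3(BJ)/def2-SVP, in electronic energy, moves the barrier, counted from the reactant at its lowest located minimum, by 0.0 kcal/mol, which counts as about the same. At the other end of the solvent choice, going from the gas phase to the SMD (solvation model based on density) continuum model of toluene at B3LYP-D3(BJ)/def2-SVP, in electronic energy, moves the barrier, counted from the reactant at its lowest located minimum, by 0.1 kcal/mol, which counts as about the same.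

Now the path itself. Along the path the bonds change in one stage.

Take the hydrogen's old bond. The starting ester has H3-C3 measuring 1.10 Å at the reactant end of the path, and the saddle point has H3-C3 measuring 1.38 Å at the transition state. The forecast of 1.35 Å for H3-C3 is 0.03 Å shorter than the calculated value and counts as a hit.

On the receiving side, formic acid ends up with H3-O5 measuring 0.98 Å at the product end of the path, and the optimised saddle point has H3-O5 measuring 1.24 Å at the transition state. The forecast of 1.25 Å for H3-O5 is 0.01 Å longer than the calculated value and counts as a hit.

The breaking carbon-oxygen bond shows C4-O6 measuring 1.43 Å at the reactant end of the path and C4-O6 measuring 1.92 Å at the transition state.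

Lengths are one way to read a saddle point, and electron counts are another. The bond orders are of Wiberg's kind, in the IAO basis and the charges are IAO charges, at B3LYP-D3(BJ)/def2-SVP. The bonds being made and broken come out as H3-O5 with a bond order of 0.42 at the transition state, H3-C3 with a bond order of 0.39 and C4-O6 with a bond order of 0.43. The bond order of H3-C3 at the transition state, 0.39, and that of C4-O6, 0.43, are about the same. Around the ring the calculation has C3-C4 with a bond order of 1.30 at the transition state, O6-C7 with a bond order of 1.49 and C7-O5 with a bond order of 1.44.

The moving hydrogen carries a charge of 0.16 e on H3 at the reactant end of the path and a charge of 0.29 e on H3 at the transition state. The oxygen parting from the methylene carbon shows a charge of -0.33 e on O6 at the reactant end of the path and a charge of -0.42 e on O6 at the transition state.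

How far along is the saddle point? H3-O5 has covered 53% of the way to its product bond order, H3-C3 has covered 58% of the way to its product bond order and C4-O6 has covered 53% of the way to its product bond order. On average the three forming and breaking bonds stand at 55% of their change in bond order, with a synchronicity of 0.97 at the transition state. The blind forecast that the transition state would be central holds: this is a central transition state.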